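In `COc1ccc([C:9](=[O:8])[CH:7]=[C:4]=[O:1])cc1.C[C:6]#[CH:2]>>COc1ccc(-[c:9]2[o:8][c:6](C)[cH:2][c:4](=[O:1])[cH:7]2)cc1` the bonds that have to be made are O8-C6 and C4-C2; no bond has to be broken outright, and every other change is a change of bond order. The step drawn here, read from left to right, is a [4+2] cycloaddition of an alpha-oxoketene with an alkyne to a 4H-pyran-4-one. The oxoketene `COc1ccc([C:9](=[O:8])[CH:7]=[C:4]=[O:1])cc1` carries a ketene unit in which O1 is double-bonded to C4 and C4 is double-bonded to C7. C7 bears one hydrogen and is joined by a single bond to C9. C9 is a ketone carbon: it carries the doubly bonded oxygen O8 and a benzene ring with a methoxy group in the para position. The alkyne `C[C:6]#[CH:2]` is propyne, with a triple bond between C6 and C2. C2 is the terminal carbon and bears one hydrogen, and C6 bears the methyl group. O8, C9, C7 and C4 make up the four-atom chain, while C6 and C2 are the two-atom partner. The oxygen end of the chain, O8, bonds to the methyl-bearing carbon C6, and the ketene end, C4, bonds to the hydrogen-bearing carbon C2. Within the chain, O8-C9 drops to a single bond, C9-C7 rises to a double bond and C7-C4 drops to a single bond. C6-C2 drops from a triple to a double bond. New in `COc1ccc(-[c:9]2[o:8][c:6](C)[cH:2][c:4](=[O:1])[cH:7]2)cc1` is a six-membered ring of O8, C9, C7, C4, C2 and C6, with O8 as the ring oxygen. C4 is now a ring carbon carrying the carbonyl oxygen O1, C6 keeps its methyl group on the ring, and C9 keeps the methoxy-substituted benzene ring. Counted from the separated molecules: electronic energies, gas phase, geometries from B3LYP-D3(BJ)/def2-SVP throughout. Between M06-2X/def2-TZVP and ωB97M-V/def2-TZVP this step's barrier moves by -0.8 kcal/mol: from 21.2 kcal/mol to 20.4 kcal/mol. Eight of ten of the 47 steps of its class computed alike show a move between -1.6 kcal/mol and -0.2 kcal/mol, with a median of -0.8 kcal/mol: this step lies inside that span. Add the class's median to a barrier at M06-2X/def2-TZVP: in eight of ten or more of these steps the sum lay within 0.8 kcal/mol of the barrier at ωB97M-V/def2-TZVP; on a next step of the class allow for as much. Tried on this step: 20.4 kcal/mol expected, 20.4 kcal/mol found at ωB97M-V/def2-TZVP: off by 0.0 kcal/mol, inside the allowance.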